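Notes to self, one step, several levels: `Br[C:2]#[N+:9][O-:7].C[C:4](C)=[CH:5]c1ccncc1>>C[C:4]1(C)[O:7][N:9]=[C:2](Br)[C@@H:5]1c1ccncc1`. Reading the groups off the drawing: C2 carries the bromine and is drawn triply bonded to N9, and N9 carries O7, with a formal plus on N9 and a formal minus on O7. On the other partner, C4 carries two methyl groups, and C5 carries one hydrogen and the pyridine ring. C4 and C5 are joined by the double bond.

Going across the arrow, O7 ends up on C4 and C2 ends up on C5, so two bonds form, C2-C5 and O7-C4. C5-C4 drops to a single bond. C2-N9 is drawn triple on the left and double on the right, and the bromine stays on C2. The product ring has five members: C4, O7, N9, C2 and C5.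

The step drawn here, read from left to right, is a 1,3-dipolar cycloaddition of a nitrile oxide to an alkene.

At the saddle point the reacting atoms form a ring of five atoms. The saddle point and the minima on both sides were optimised at B3LYP-D3(BJ)/def2-SVP, and every other level in these notes is a single point on those geometries. Open questions: how high is the barrier at the geometry's own level, what does each other level give, and what happens to the reaction energy from one level to the next?

Convention for what comes now: here the level is B3LYP-D3(BJ)/def2-SVP in the gas phase, energies are told in electronic energy and a barrier is measured from the separated molecules, save where something else is named. The calculation gives a barrier that comes to 4.5 kcal/mol above the separated molecules, in electronic energy at B3LYP-D3(BJ)/def2-SVP in the gas phase. For the whole step there is a -51.3 kcal/mol reaction energy between the separate, relaxed molecules of the two sides, in electronic energy at B3LYP-D3(BJ)/def2-SVP in the gas phase.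

Now keep the functional and swap the basis set. The saddle point lies at a barrier that comes to 6.8 kcal/mol above the separated molecules, in electronic energy at B3LYP-D3(BJ)/def2-TZVP//B3LYP-D3(BJ)/def2-SVP in the gas phase. The step as a whole comes out with a -47.7 kcal/mol reaction energy between the separate, relaxed molecules of the two sides, in electronic energy at B3LYP-D3(BJ)/def2-TZVP//B3LYP-D3(BJ)/def2-SVP in the gas phase. Going from B3LYP-D3(BJ)/def2-SVP to B3LYP-D3(BJ)/def2-TZVP//B3LYP-D3(BJ)/def2-SVP, in electronic energy in the gas phase, raises the barrier, counted from the separated molecules, by 2.3 kcal/mol.

Same two questions at B3LYP/6-31G(d). The single point there yields a barrier that comes to 11.8 kcal/mol above the separated molecules, in electronic energy at B3LYP/6-31G(d)//B3LYP-D3(BJ)/def2-SVP in the gas phase. Across the whole step I note a -47.2 kcal/mol reaction energy between the separate, relaxed molecules of the two sides, in electronic energy at B3LYP/6-31G(d)//B3LYP-D3(BJ)/def2-SVP in the gas phase. Going from B3LYP-D3(BJ)/def2-SVP to B3LYP/6-31G(d)//B3LYP-D3(BJ)/def2-SVP, in electronic energy in the gas phase, raises the barrier, counted from the separated molecules, by 7.3 kcal/mol.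

On to the other functional name, starting with M06-2X/6-31G(d). Here the saddle point stands at a barrier that comes to 8.7 kcal/mol above the separated molecules, in electronic energy at M06-2X/6-31G(d)//B3LYP-D3(BJ)/def2-SVP in the gas phase. The two sides are separated by a -62.9 kcal/mol reaction energy between the separate, relaxed molecules of the two sides, in electronic energy at M06-2X/6-31G(d)//B3LYP-D3(BJ)/def2-SVP in the gas phase. Going from B3LYP-D3(BJ)/def2-SVP to M06-2X/6-31G(d)//B3LYP-D3(BJ)/def2-SVP, in electronic energy in the gas phase, raises the barrier, counted from the separated molecules, by 4.2 kcal/mol.

Then its partner, M06-2X/def2-TZVP. For the saddle point I write down a barrier that comes to 13.0 kcal/mol above the separated molecules, in electronic energy at M06-2X/def2-TZVP//B3LYP-D3(BJ)/def2-SVP in the gas phase. The step carries a -54.5 kcal/mol reaction energy between the separate, relaxed molecules of the two sides, in electronic energy at M06-2X/def2-TZVP//B3LYP-D3(BJ)/def2-SVP in the gas phase. Going from B3LYP-D3(BJ)/def2-SVP to M06-2X/def2-TZVP//B3LYP-D3(BJ)/def2-SVP, in electronic energy in the gas phase, raises the barrier, counted from the separated molecules, by 8.5 kcal/mol.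

One level remains, PBE0-D3(BJ)/def2-SVP. The same geometries now give a barrier that comes to 5.6 kcal/mol above the separated molecules, in electronic energy at PBE0-D3(BJ)/def2-SVP//B3LYP-D3(BJ)/def2-SVP in the gas phase. The step ends with a -57.3 kcal/mol reaction energy between the separate, relaxed molecules of the two sides, in electronic energy at PBE0-D3(BJ)/def2-SVP//B3LYP-D3(BJ)/def2-SVP in the gas phase. Going from B3LYP-D3(BJ)/def2-SVP to PBE0-D3(BJ)/def2-SVP//B3LYP-D3(BJ)/def2-SVP, in electronic energy in the gas phase, raises the barrier, counted from the separated molecules, by 1.1 kcal/mol.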